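`O=Cc1cccc([C:3]#[N+:1][S-:7])c1.Br[C:8]#[CH:6]>>O=Cc1cccc(-[c:3]2[n:1][s:7][cH:6][c:8]2Br)c1`

`O=Cc1cccc([C:3]#[N+:1][S-:7])c1.Cl[C:8]#[CH:6]>>O=Cc1cccc(-[c:3]2[n:1][s:7][cH:6][c:8]2Cl)c1`

Read from left to right, both reactions drawn here are of one class: each is a 1,3-dipolar cycloaddition of a nitrile sulfide to an alkyne.

The single change between the bromo member and the chloro member is the halogen atom on C8: bromine in the bromo member, chlorine in the chloro member. Both members share one nitrile sulfide, a benzene ring that carries an aldehyde group and, meta to it, a three-atom chain of C3, N1 and S7. C3 is bonded to the benzene ring and joined to N1 by a triple bond; N1 bears a formal positive charge and S7 a formal negative one. The other reactant is a terminal alkyne, with C8 and C6 joined by a triple bond and a hydrogen on C6. In both members C3-C8 forms and S7-C6 forms. No bond breaks in the drawing. The former triple bonds C3-N1 and C8-C6 end as ring bonds. The halogen sits directly on a reacting atom: C8 gains a bond to C3. Each product has a five-membered isothiazole ring. Around this ring run C3, N1, S7, C6 and C8. C3 keeps the benzene ring, C6 its hydrogen and C8 the halogen. The aldehyde group takes no part in the bond changes. The product of the bromo member is a bromoisothiazole, that of the chloro member a chloroisothiazole.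

Which barrier is the lower is said only for gaps over 1.0 kcal/mol; both kinds of energy are asked on one set of geometries, optimised at B3LYP-D3(BJ)/def2-SVP, with the harmonic frequencies from there; the level and the medium stay the same throughout: B3LYP-D3(BJ)/def2-SVP, in the gas phase; the two barriers have one kind of zero: the separated molecules; a free energy here means 298.15 K and an ideal gas at 1 atm for every molecule; from two separated molecules a barrier in free energy also counts the free motion that is lost when the two move as one at the saddle point, which the electronic energy leaves out.

In electronic energy, the bromo member has a barrier of 7.2 kcal/mol and the chloro member one of 8.3 kcal/mol; the gap is 1.1 kcal/mol, and the lower barrier is the bromo member's.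

For the bromo member the barrier in free energy is 18.2 kcal/mol, for the chloro member it is 19.3 kcal/mol; between the two lies a gap of 1.1 kcal/mol, the bromo member being the lower.

Between electronic energy and free energy the two barriers move by +11.0 kcal/mol (the bromo member) and +11.0 kcal/mol (the chloro member); the gap, the chloro member's barrier less the bromo member's, stays at +1.1 kcal/mol: no move, to the tenth.

Across 312 counted pairs of 247 reactions in this class, a single barrier moves by a median of 11.5 kcal/mol, the gap of a pair by a median of 0.4 kcal/mol, signs left aside; eight of ten gaps keep within 1.0 kcal/mol; among the 99 pairs with a called gap in electronic energy the order is the same in free energy for 73, the other way round for none and too close to call for 26; the count holds this pair too.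

Should a further pair of this class come up, take the gap in electronic energy as the estimate of the gap in free energy, usually to within 1.0 kcal/mol; a barrier by itself moves by 11.5 kcal/mol in the median, at least twice as far as a gap (0.4 kcal/mol); what is counted is how the change of the kind of energy carries through a pair, not the error of the harmonic treatment.

The gap of this pair moves by 0.0 kcal/mol, which lies within the 1.0 kcal/mol of eight in ten; the order of the two holds, with the bromo member the lower in electronic energy as in free energy.

How often such an estimate holds was counted on some computed cases of the class; for further cases it may hold less often.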